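Question: what does the step `COC(=O)[C:6]1=[C:9](C)[N:5](c2ccccc2)[C:7](=[O:2])[C:10]1=[O:8]>>COC(=O)[C:6](/[C:9](C)=[N:5]/c1ccccc1)=[C:10]=[O:8].[C-:7]#[O+:2]` do to its bonds, and how high is its barrier?

The reactant carries a five-membered ring. N5 bears the phenyl group, C9 bears the methyl group and C6 bears the ester group. C7 and C10 are adjacent carbonyl carbons, with O2 on C7 and O8 on C10. The ring neighbours of C7 are N5 and C10.

The step drawn here, read from left to right, is a loss of carbon monoxide from a pyrrole-2,3-dione to an imidoylketene.

As drawn, N5-C7 and C7-C10 break, so C7 leaves with O2 as carbon monoxide. N5-C9 rises to a double bond, C6-C9 drops to a single bond, C10-C6 rises to a double bond and C7-O2 rises to a triple bond.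

The forecaster reasoned that the loss of two bonds at one carbon would cost energy. It thought that the ketene cumulene would gain weak stabilisation. The forecaster argued that a bond between adjacent carbonyl carbons would be weak. It reasoned that lone-pair donation from N5 would strengthen N5-C7. C7-C10 should therefore lengthen ahead of N5-C7. The forecaster assumed that the step would release energy but would need bond stretching before the new pi system was set. The transition state should then sit midway along the path. The forecaster expected a single stage with one transition state.

Now to the calculation. For the energies, unless something else is named, an energy here is an electronic energy at B3LYP-D3(BJ)/def2-SVP in the gas phase, and a barrier is counted from the minimum at the reactant end of the path. The charges are IAO charges and the bond orders are of Wiberg's kind, in the IAO basis.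

The atom to watch is C7: at 25% of the stretch of the path in which the bonds change the electronic energy at B3LYP-D3(BJ)/def2-SVP in the gas phase is 28.2 kcal/mol above the minimum at the reactant end of the path, with N5-C7 at 1.70 Å (bond order 0.72), C7-C10 at 1.89 Å (0.64).

Where does the transition state lie? The transition state lies at 58% of the stretch of the path in which the bonds change. The blind forecast that the transition state would be central does not hold: judged by how far the bond changes have come, the transition state is late.

The calculation gives this saddle point a barrier of 43.1 kcal/mol in electronic energy above the minimum at the reactant end of the path at B3LYP-D3(BJ)/def2-SVP in the gas phase. Right beside it comes a barrier of 41.0 kcal/mol in electronic energy above the minimum at the reactant end of the path at ωB97M-V/def2-TZVP//B3LYP-D3(BJ)/def2-SVP in the gas phase. For the height of the climb, the blind forecast of 32.0 kcal/mol for the barrier in electronic energy above the minimum at the reactant end of the path at B3LYP-D3(BJ)/def2-SVP in the gas phase came out 11.1 kcal/mol too low.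

Do N5-C7 and C7-C10 change together or one after the other? The blind forecast that C7-C10 would change before N5-C7 along the path has the timings that follow leaning against it: they put N5-C7 ahead, though not by enough on every measure for a firm call. For the two bonds at C7, N5-C7 reaches half of its change at 36% of the stretch of the path in which the bonds change, and C7-C10 reaches half of its change at 42% of that stretch. On the shape of the path, the blind forecast that the path would run in one stage holds: the path has a single stage.

The bonds at C7 are the ones to read again: at 76% of the stretch of the path in which the bonds change the electronic energy at B3LYP-D3(BJ)/def2-SVP in the gas phase is 41.6 kcal/mol above the minimum at the reactant end of the path, with N5-C7 at 2.31 Å (bond order 0.17), C7-C10 at 2.51 Å (0.10).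

At 76% of that stretch the path is not yet at its end: the energy there lies 10.0 kcal/mol above the minimum at the product end of the path. The calculation finds a reaction energy in electronic energy between the minima at the two ends of the path at B3LYP-D3(BJ)/def2-SVP in the gas phase that comes to 31.6 kcal/mol. The forecaster's assumption that the step would release energy does not hold at this level. B3LYP-D3(BJ)/def2-SVP puts this step's reaction energy too high: on the same geometries ωB97M-V/def2-TZVP gives +23.4 kcal/mol.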